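Let us begin with the drawing, and you can read plenty off it with no calculation at all. Take the nitrone, `CC(=O)/[CH:1]=[N+:8](/C)[O-:5]`. What sits on C1? A hydrogen and an acetyl group, whose carbonyl carbon is bonded directly to C1. C1 is double-bonded to N8, and N8 carries a methyl group and a formal positive charge. N8 is also bonded to O5, which holds a formal negative charge. Now the alkyne, `CC(C)[C:2]#[C:9]C`. C2 and C9 are joined by a triple bond; C2 carries an isopropyl group and C9 a methyl group.

Here is the whole step as drawn: `CC(=O)/[CH:1]=[N+:8](/C)[O-:5].CC(C)[C:2]#[C:9]C>>CC(=O)[C@H:1]1[N:8](C)[O:5][C:2](C(C)C)=[C:9]1C`. The step drawn here, read from left to right, is a 1,3-dipolar cycloaddition of a nitrone to an alkyne.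

What must change? Read the right-hand side. C1 is now bonded to C9, and O5 is now bonded to C2, so C1-C9 forms and O5-C2 forms. That makes two new bonds. C1-N8 drops to a single bond, and C9-C2, triple on the left, is double on the right. The product as drawn holds a ring of five atoms. The acetyl group stays on C1, the isopropyl group on C2, and the methyl group on C9.

From here you need the calculation, and two conventions come with it: unless something else is named, barriers are counted from the complex of the two partners and given in electronic energy, in the gas phase, at B3LYP-D3(BJ)/def2-SVP; the charges are IAO charges and the bond orders are of Wiberg's kind, in the IAO basis.

Watch the pairs C1 and C9, O5 and C2, as you walk along the path: the point at 25% of the stretch of the path in which the bonds change has an electronic energy at B3LYP-D3(BJ)/def2-SVP in the gas phase of 14.1 kcal/mol above the complex of the two partners, with 2.43 Å for C1-C9 (bond order 0.15), 2.26 Å for O5-C2 (0.17).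

Where does the transition state lie? The transition state comes at 43% of the stretch of the path in which the bonds change. How long are C1-C9 and O5-C2 there? The point at 43% of the stretch of the path in which the bonds change has an electronic energy at B3LYP-D3(BJ)/def2-SVP in the gas phase of 16.8 kcal/mol above the complex of the two partners, with 2.21 Å for C1-C9 (bond order 0.32), 2.09 Å for O5-C2 (0.32).

How high is the barrier, then? The calculation gives a barrier of 16.8 kcal/mol in electronic energy above the complex of the two partners at B3LYP-D3(BJ)/def2-SVP in the gas phase. Right beside it stands a barrier of 18.8 kcal/mol in electronic energy above the complex of the two partners at ωB97M-V/def2-TZVP//B3LYP-D3(BJ)/def2-SVP in the gas phase.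

Early or late, how do you class this transition state? At the transition state the two forming bonds stand, on average, at 32% of their change in bond order; under 40% counts as early and over 60% as late, so it is early; the per cent of the stretch measures something else, the place on the way. Along the path the bonds change in one stage.

Now come back to C1 and C9, and to O5 and C2, once more: the point at 98% of the stretch of the path in which the bonds change has an electronic energy at B3LYP-D3(BJ)/def2-SVP in the gas phase of 23.6 kcal/mol below the complex of the two partners, with 1.58 Å for C1-C9 (bond order 0.92), 1.48 Å for O5-C2 (0.94).

At 98% of that stretch the path is not yet at its end: the energy there lies 12.5 kcal/mol above the minimum at the product end of the path. The calculation puts the whole step at a reaction energy that comes to -36.1 kcal/mol in electronic energy between the minima at the two ends of the path at B3LYP-D3(BJ)/def2-SVP in the gas phase.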